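You asked how high the barrier is for `FC(F)(F)[C:2]([CH:5]=[C:7]=[O:8])=[O:9].CC[CH:4]=[O:6]>>CC[C@H:4]1[O:9][C:2](C(F)(F)F)=[CH:5][C:7](=[O:8])[O:6]1`, and how far the new bonds have come at the transition state.

Let me start where the forecaster started. Looking at the structures, the forecaster thought that the two new carbon-oxygen bonds would be very unequal. Before following that thought, we should read the drawing with care.

The step drawn here, read from left to right, is a [4+2] cycloaddition of an alpha-oxoketene with a carbonyl compound to a 1,3-dioxin-4-one.

Partner A is `[O:8]=[C:7]=[CH:5][C:2](=[O:9])C(F)(F)F`, which bears C2, C5, C7, O8 and O9, and partner B is `CC[CH:4]=[O:6]`, which bears C4 and O6.

Read the chain of partner A from one end. O9 sits on C2, C2 carries the trifluoromethyl group and joins C5, C5 joins C7, and C7 carries O8. In partner B, C4 is double-bonded to O6 and carries the ethyl group. Two bonds form, O9-C4 and C7-O6. The drawn product holds a six-membered ring. From left to right, C2-C5 rises to a double bond. O9-C2 drops to a single bond, C5-C7 drops to a single bond and C4-O6 drops to a single bond.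

Now back to the forecast. The forecaster judged C7 to be the most electrophilic site in the system. It reasoned that the trifluoromethyl group would pull further electron density out of the chain. The forecaster expected O6 to be a reasonable nucleophile, so C7-O6 should be the short bond at the saddle point. The forecaster reasoned that O9 would be a weak nucleophile and that C4 would become electrophilic only once O6 had begun donating. O9-C4 should therefore stay long at the saddle point.

For the barrier, the forecaster thought the in-plane ketene orbital would be reachable without much distortion. It reasoned that the trifluoromethyl group would lower the acceptor orbital and that the ethyl group would add little cost. The forecaster inferred a figure for the barrier from these points. The forecaster concluded that the ring would have little of its final geometry and that the transition state would lie early.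

Let us take the calculation one thing at a time, with the geometry ahead of any energy. The optimised saddle point has C7-O6 measuring 2.04 Å at the transition state, and the forecast of 1.78 Å for C7-O6 is 0.26 Å shorter than the calculated value. Its partner bond comes next, with O9-C4 measuring 2.38 Å. The forecast of 2.35 Å for O9-C4 is 0.03 Å shorter than the calculated value and counts as a hit. Set the two side by side: C7-O6 at the transition state, 2.04 Å, is shorter than O9-C4, 2.38 Å. For scale, the ring itself carries O9-C4 measuring 1.43 Å at the product end of the path and C7-O6 measuring 1.38 Å.

A length tells us where two atoms stand, and we also want to know how much bonding is there. By bond order is meant the Wiberg bond order in the IAO basis, by charge the IAO charge, at B3LYP-D3(BJ)/def2-SVP. The two new bonds appear with a C7-O6 bond order of 0.24 at the transition state and an O9-C4 bond order of 0.08. Along the chain, the same structure has a C2-C5 bond order of 1.21, an O9-C2 bond order of 1.69 and a C5-C7 bond order of 1.44. The two carbonyl groups at the edges come with a C4-O6 bond order of 1.75 and an O8-C7 bond order of 2.06.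

Those values become clearer as shares of the whole change. C7-O6 has made 23% of its change in bond order, and O9-C4 has made 8% of its change in bond order. On average the two forming bonds stand at 16% of their change in bond order, and the calculation adds a synchronicity of 0.52 at the transition state. The blind forecast that the transition state would be early holds: this is an early transition state.

What about the electrons at that point? Partner B has given up 0.14 e of charge at the transition state, and partner A has taken up 0.14 e of charge at the transition state. Atom by atom, O6 has -0.41 e on O6 at the reactant end of the path beside -0.36 e on O6 at the transition state. C7 has 0.53 e on C7 at the reactant end of the path beside 0.50 e on C7 at the transition state. C4 has 0.28 e on C4 at the reactant end of the path beside 0.31 e on C4 at the transition state, and O9 has -0.42 e on O9 at the reactant end of the path beside -0.43 e on O9 at the transition state. The frontier orbitals of the two partners belong here as well: the gap from the HOMO of partner A to the LUMO of partner B at B3LYP-D3(BJ)/def2-SVP, 7.2 eV, is larger than the gap from the HOMO of partner B to the LUMO of partner A at B3LYP-D3(BJ)/def2-SVP, 4.7 eV.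

Now we can turn to energies, which I kept for the end on purpose. What follows is electronic energy at ωB97M-V/def2-TZVP on geometries from B3LYP-D3(BJ)/def2-SVP in the gas phase wherever nothing else is named, with each barrier counted from the complex of the two partners. Each partner has to be bent into its saddle-point shape, and that has a price. The electronic distortion energy of partner A at B3LYP-D3(BJ)/def2-SVP in the gas phase, 12.1 kcal/mol, is larger than that of partner B, 2.5 kcal/mol. On the other side of the ledger stands an electronic interaction energy of -17.7 kcal/mol between the two distorted partners at the transition state at B3LYP-D3(BJ)/def2-SVP in the gas phase. Looking along the whole path, the ring closure comes out with a reaction energy in electronic energy between the minima at the two ends of the path at ωB97M-V/def2-TZVP//B3LYP-D3(BJ)/def2-SVP in the gas phase that comes to -27.0 kcal/mol.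

That leaves your first question, the height of the climb, where the calculation arrives at a barrier in electronic energy above the complex of the two partners at ωB97M-V/def2-TZVP//B3LYP-D3(BJ)/def2-SVP in the gas phase that comes to 6.8 kcal/mol. The blind forecast of 12.0 kcal/mol for the barrier in electronic energy above the complex of the two partners at ωB97M-V/def2-TZVP//B3LYP-D3(BJ)/def2-SVP in the gas phase lies 5.2 kcal/mol over the calculated value.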